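Question: how high is the barrier for loss of dinitrogen from `CC(C)O[C@@H]1C[C@H:4]2[CH:8]=[N:1][C@:7]1(C)[N:6]=[N:2]2`, and which numbers can stand for it?

C7 carries a methyl group and is bonded to N1 and N6, and the carbon next to C7 carries an isopropoxy group. C4 carries one hydrogen and stands next to a methylene group. The azo unit of N2 and N6 bridges C4 and C7, and C8 is double-bonded to N1. C7-N6 and N2-C4 break, and N2 and N6 leave as dinitrogen. C7-N1 and C4-C8 rise to double bonds, and C8-N1 drops to a single bond. What remains is `CC1=NC=CC[C@H]1OC(C)C`.

The forecaster reasoned that two weak carbon-nitrogen single bonds would be traded for the triple bond of dinitrogen. It expected the bicyclic skeleton to relax into a single six-membered ring with conjugated double bonds. The reaction energy should be strongly negative. The forecaster argued that both breaking bonds would start from pyramidalised bridgehead carbons. It expected the developing conjugation to stabilise the transition state. It reasoned that the strong pull would keep the barrier under that of an ordinary neutral retro-Diels-Alder step.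

Unless something else is named, an energy here is an electronic energy at ωB97M-V/def2-TZVP on geometries from B3LYP-D3(BJ)/def2-SVP in the gas phase, and a barrier is counted from the reactant at its lowest located minimum. The calculation finds a reaction energy in electronic energy between the separate, relaxed molecules of the two sides at ωB97M-V/def2-TZVP//B3LYP-D3(BJ)/def2-SVP in the gas phase that comes to -34.9 kcal/mol. The blind forecast of -48.0 kcal/mol for the reaction energy in electronic energy between the separate, relaxed molecules of the two sides at ωB97M-V/def2-TZVP//B3LYP-D3(BJ)/def2-SVP in the gas phase lies 13.1 kcal/mol under the calculated value. For the saddle point it has a barrier of 10.0 kcal/mol in electronic energy above the reactant at its lowest located minimum at ωB97M-V/def2-TZVP//B3LYP-D3(BJ)/def2-SVP in the gas phase. On the height of the climb, the blind forecast of 24.0 kcal/mol for the barrier in electronic energy above the reactant at its lowest located minimum at ωB97M-V/def2-TZVP//B3LYP-D3(BJ)/def2-SVP in the gas phase lies 14.0 kcal/mol over the calculated value.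

Next in line stands a barrier of 8.2 kcal/mol in electronic energy with zero-point energy above the reactant at its lowest located minimum at ωB97M-V/def2-TZVP//B3LYP-D3(BJ)/def2-SVP in the gas phase. Then comes a barrier of 8.5 kcal/mol in enthalpy above the reactant at its lowest located minimum at ωB97M-V/def2-TZVP//B3LYP-D3(BJ)/def2-SVP in the gas phase. The step on from there is a barrier of 7.8 kcal/mol in free energy (harmonic, 1 atm) above the reactant at its lowest located minimum at ωB97M-V/def2-TZVP//B3LYP-D3(BJ)/def2-SVP in the gas phase.

The treatment of low modes after Grimme places the entropy of each vibration between that of a harmonic oscillator and that of a free rotor, closer to the rotor the softer the vibration, while zero-point energy and enthalpy stay harmonic. With it the saddle point shows a barrier of 7.9 kcal/mol in free energy (low modes after Grimme, 1 atm) above the reactant at its lowest located minimum at ωB97M-V/def2-TZVP//B3LYP-D3(BJ)/def2-SVP in the gas phase. The change of standard state gives a barrier of 7.8 kcal/mol in free energy (harmonic, 1 M) above the reactant at its lowest located minimum at ωB97M-V/def2-TZVP//B3LYP-D3(BJ)/def2-SVP in the gas phase and a barrier of 7.9 kcal/mol in free energy (low modes after Grimme, 1 M) above the reactant at its lowest located minimum at ωB97M-V/def2-TZVP//B3LYP-D3(BJ)/def2-SVP in the gas phase.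

Across the levels, the barrier in electronic energy above the reactant at its lowest located minimum in the gas phase, always with the saddle point and the minima on both sides as optimised at B3LYP-D3(BJ)/def2-SVP, comes to 6.5 kcal/mol at B3LYP-D3(BJ)/def2-SVP, 6.3 kcal/mol at B3LYP/6-31G(d), 8.6 kcal/mol at M06-2X/def2-TZVP, 11.2 kcal/mol at ωB97X-D/def2-SVP and 10.0 kcal/mol at ωB97M-V/def2-TZVP. Against the geometry's own level, in electronic energy in the gas phase, the change from B3LYP-D3(BJ)/def2-SVP to B3LYP/6-31G(d)//B3LYP-D3(BJ)/def2-SVP moves the barrier, counted from the reactant at its lowest located minimum, by 0.2 kcal/mol, which counts as about the same. In the same comparison, in electronic energy in the gas phase, the change from B3LYP-D3(BJ)/def2-SVP to M06-2X/def2-TZVP//B3LYP-D3(BJ)/def2-SVP raises the barrier, counted from the reactant at its lowest located minimum, by 2.1 kcal/mol. Finally, in electronic energy in the gas phase, the change from B3LYP-D3(BJ)/def2-SVP to ωB97X-D/def2-SVP//B3LYP-D3(BJ)/def2-SVP raises the barrier, counted from the reactant at its lowest located minimum, by 4.7 kcal/mol.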